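Start with what sits at the reacting atoms, as drawn: `N#Cc1ccc(/[CH:2]=[CH:9]/[CH2:7][B:4]2OCCO2)cc1>>N#Cc1ccc([C@@H:2]([CH:9]=[CH2:7])[B:4]2OCCO2)cc1`. On the left, in `N#Cc1ccc(/[CH:2]=[CH:9]/[CH2:7][B:4]2OCCO2)cc1`, C2 carries one hydrogen and a benzene ring, and that ring has a cyano group at the position opposite C2. C9 carries one hydrogen and stands between C2 and C7. C7 is a methylene carbon, and its other neighbour is the boron, B4. B4 also bears two oxygens, which are the two ends of an ethylene glycol unit. The ring closed by that unit has five members: one boron, two oxygens and two methylene carbons. C9-C2 is the double bond on the left, drawn trans, so the aryl group and C7 stand on opposite sides of it.

As drawn, from left to right, this step is a 1,3-borotropic shift of an allylboron compound.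

Now the labels across the arrow. In `[CH2:7]=[CH:9][C@@H:2]([B:4]1OCCO1)c1ccc(C#N)cc1`, B4 sits on C2, and C7 is the methylene end of a terminal vinyl group. One bond forms and one breaks. B4-C2 forms. B4-C7 breaks. C7-C9 rises to a double bond. C9-C2 drops to a single bond. Note for later: C9 stays bonded to both of its carbon neighbours and keeps its hydrogen, so the carbon chain C2, C9, C7 stays in one piece, and B4 simply ends up at the other end of it. Each carbon of that chain has the same number of hydrogens on both sides of the arrow. There is one molecule on the left and one on the right, with no second partner, so this is an isomerisation.

The surroundings change as well, as drawn. On the right, C2 holds four different groups: a hydrogen, the cyanophenyl ring, the boron with its ring, and the vinyl group through C9. It is drawn as a stereocentre with one configuration, and the left side has no stereocentre. The double bond stood directly on the benzene ring on the left, and on the right C2 separates the two. The cyano group, the benzene ring and the ethylene glycol unit stay as they are. The whole change is confined to the four atoms B4, C2, C9 and C7.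

A bond's progress is the share made of its change in Wiberg bond order from end to end of the path; the energies, electronic, in the gas phase, at B3LYP-D3(BJ)/def2-SVP, count from the minimum at the reactant end of the path. 41.8 kcal/mol is the barrier, +6.3 kcal/mol the reaction energy. At the saddle point B4-C2 measures 1.85 Å (bond order 0.48) and B4-C7 measures 1.93 Å (bond order 0.43). 54%: so far, on the mean, the two forming and breaking bonds have come at the saddle point; over 52 steps of the class, computed alike, the median is 54%, and the middle eight tenths run from 51% to 58%: this step lies inside that span. These steps split at their median reaction energy, +5.4 kcal/mol: the less uphill half has its saddle points at a median of 53%, the other half at 54%: within a point of each other: in this class the two halves do not part; this step is of the more uphill half. Three classes, computed alike and ordered by their median reaction energies, each with that median and, behind it, the median of how far the bonds have come at its saddle points: 229 steps of the kind a diimide reduction of an alkene: -71.4 kcal/mol, 21%; 219 steps of the kind a Diels-Alder reaction of an azine with an alkene: -6.8 kcal/mol, 42%; this step's own class, 52 steps: +5.4 kcal/mol, 54%. Within 4 points of the median of this step's class: there lie eight of ten or more of its steps, and so much a next step of the class has to allow for. At the more reliable ωB97M-V/def2-TZVP the median reaction energy for the Diels-Alder reaction of an azine with an alkene would be about -13 kcal/mol in place of -6.8 kcal/mol.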